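Question: which bonds are made and broken in the step `CO[C:7]1=[C:9](C2CCC2)[CH2:6][C:8](=O)[O:1][CH2:5]1>>CO[C:7]([C:9](C1CCC1)=[CH2:6])=[CH2:5].O=[C:8]=[O:1]`, and what barrier does the step carry?

As drawn, from left to right, this step is a retro-hetero-Diels-Alder loss of carbon dioxide from a 3,6-dihydro-2-pyranone to a diene.

C6-C8 and C5-O1 are the two bonds that break, and no bond forms between atoms that start unbonded. C6-C9 rises to a double bond, C7-C5 rises to a double bond, O1-C8 rises to a double bond, and C9-C7 drops to a single bond. The reactant is a six-membered ring, read round as C7, C9, C6, C8, O1, C5 and back to C7. Its one carbon-carbon double bond joins C7 and C9. C7 bears a methoxy group, and C9 bears a cyclobutyl group, attached through one of its ring carbons. C6 is a methylene group between C9 and the carbonyl carbon C8. C8 carries the carbonyl oxygen outside the ring and is bonded to the ring oxygen O1, so the ring contains an ester group. C5 is another methylene group, bonded to O1 and to C7. C6-C8 joins a methylene carbon to the carbonyl carbon, and C5-O1 joins the other methylene carbon to the ring oxygen. Cutting these two bonds divides the six-membered ring into a two-atom fragment, C8 and O1, and a four-carbon chain, C6, C9, C7 and C5. The two-atom fragment leaves as carbon dioxide, in which C8 bears two double bonds to oxygen. The four-carbon chain is an open diene with methylene ends at C5 and C6, the methoxy group on C7 and the cyclobutyl group on C9.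

Geometries from B3LYP-D3(BJ)/def2-SVP; on them electronic energies in the gas phase, barriers from the reactant at its lowest located minimum.

This step's barrier reads 36.7 kcal/mol at B3LYP-D3(BJ)/def2-SVP and 43.3 kcal/mol at ωB97M-V/def2-TZVP, a move by +6.6 kcal/mol.

The class's own record, 476 steps computed alike: a median move of +5.8 kcal/mol, eight of ten from +4.9 kcal/mol to +7.3 kcal/mol: this step lies inside that span.

The barrier at B3LYP-D3(BJ)/def2-SVP with the class's median added came within 1.5 kcal/mol of the barrier at ωB97M-V/def2-TZVP in eight of ten or more of these steps: allow for as much on a next step of the class.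

For this step the sum is 42.5 kcal/mol and the barrier at ωB97M-V/def2-TZVP 43.3 kcal/mol: 0.8 kcal/mol apart, within the allowance.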